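Question: how does the isopropenyl group of `C=[C:5](C)[CH:3](O)[C-:4]=[NH2+:9]` travel from C3 to C4, what does the transition state look like, and how high is the climb?

Read the drawn structures to start. C4 carries a formal negative charge and is double bonded to N9, which carries the formal positive charge and two hydrogens. Its neighbour C3 bears a hydroxyl group, one hydrogen and C5. C5 is the inner carbon of an isopropenyl group, with a methyl group and a terminal methylene end. In the product `C=[C:5](C)/[C:4]([NH2:9])=[CH:3]/O` C5 sits on C4. C4-C5 forms and C5-C3 breaks. C3, C4 and C5 make up a ring of three atoms at the transition state.

The forecaster pictured C4 as a carbene carbon with N9 donating into its empty orbital. It reasoned that this donation would make the shift cost extra. It thought that the alkenyl pi system should help to bind C5 to both carbons, and that the hydroxyl group should support positive character arising at C3. The forecaster judged that these influences would balance at a middling barrier. It expected a strong release of energy, so it expected a transition state close to the reactant. C5-C3 should then be stretched slightly, while C4-C5 should still be long. The forecaster concluded that the breaking bond would have moved further along its own change than the forming one.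

Now the geometry of the saddle point. The calculation gives C4-C5 at 1.70 Å and C5-C3 at 1.71 Å at the transition state. On the forming bond, the forecast of 2.05 Å for C4-C5 came out 0.35 Å too long. On the breaking bond, the forecast of 1.70 Å for C5-C3 came out 0.01 Å too short, which counts as a hit.

How far has each bond come? For this, by bond order is meant the Wiberg bond order in the IAO basis, by charge the IAO charge, at B3LYP-D3(BJ)/def2-SVP. By that count C4-C5 stands at 56% of its change in bond order at the transition state, and C5-C3 stands at 37% of its change in bond order. On the sequence: the blind forecast that C5-C3 would be further along than C4-C5 at the transition state does not hold: at the transition state, C5-C3 is less advanced than C4-C5. As for its place on the path, the saddle point is central.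

How high is the climb? A word on conventions: what follows is electronic energy at M06-2X/def2-TZVP on geometries from B3LYP-D3(BJ)/def2-SVP in the gas phase wherever nothing else is named, with each barrier counted from the minimum at the reactant end of the path. The calculation gives a barrier of 29.5 kcal/mol in electronic energy above the minimum at the reactant end of the path at M06-2X/def2-TZVP//B3LYP-D3(BJ)/def2-SVP in the gas phase. On this height, the blind forecast of 19.0 kcal/mol for the barrier in electronic energy above the minimum at the reactant end of the path at M06-2X/def2-TZVP//B3LYP-D3(BJ)/def2-SVP in the gas phase came out 10.5 kcal/mol too low. The step ends with a reaction energy of -36.5 kcal/mol in electronic energy between the minima at the two ends of the path at M06-2X/def2-TZVP//B3LYP-D3(BJ)/def2-SVP in the gas phase.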